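Look at the drawn structures: `[OH:1][C@@]1(C)C(O)=NC(=C(CCC)C1=O)C/C=C(\C)C/C=C/C(C)C.c1[n+:9]([C:6](C(C)C)=O)ccc(N2CCCC2)c1.C([O-:4])(=O)C>>C1(N=C([C@](C(=O)C=1CCC)(C)[O:1][C:6](C(C)C)=O)O)C/C=C(\C)C/C=C/C(C)C.[OH:4]C(C)=O.c1cc(N2CCCC2)cc[n:9]1`. O1 is the hydroxyl oxygen of the substrate, and H1 is its hydrogen. The hydroxyl carbon also bears a methyl group and stands next to the ring ketone. C6 is the carbonyl carbon of the isobutyryl pyrrolidinopyridinium, bonded to the positively charged ring nitrogen N9. O4 is the negatively charged oxygen of the acetate. On the right, O1 is bonded to C6, the former H1 sits on O4, and N9 is the neutral nitrogen of the released pyridine. So O1-C6 and H1-O4 form, while C6-N9 and O1-H1 break.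

The step is an acyl transfer from an acyl pyridinium ion to an alcohol, with a carboxylate taking the proton.

Now put yourself in the forecaster's place. The forecaster was given the drawings, the bonds that change, the method and the questions, but no number. How high should the barrier be? The forecaster pictured a tight ion pair in the reactants, with acetate close to the cationic acyl unit. It reasoned that part of this attraction would be given up as acetate shifted to act as a base. The forecaster argued that the pyrrolidino group would make the acylpyridinium less electrophilic and the pyridine a poorer leaving group. It thought that the tertiary oxygen O1 would be a poor nucleophile and that the branched isobutyryl group would disfavour approach to C6. Against this it reasoned that the loss of the charges would drive the reaction strongly. It concluded that the barrier would be higher than for an unhindered alcohol.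

And the transition state? The forecaster reasoned that a poorly nucleophilic alcohol would need substantial deprotonation before bonding to carbon, so H1 should be largely transferred to O4. It judged acetate a strong base in the gas phase. It expected O1-C6 to be well developed but longer than a finished bond, with the alkoxide-like oxygen drawn to the cationic acyl carbon.

Now for the calculation. Coordinates and energies were taken from a neural network potential named OrbMol v2. The potential was built to copy ωB97M-V with def2-TZVPD. A small network taught on like steps at the potential's target DFT level corrected each electronic energy. The measure is gas-phase electronic energy, from the reactant-side minimum; at the start of the path the molecules lie together as one complex.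

How high is the climb, then? The step comes out with a 6.2 kcal/mol barrier, and the blind guess of 14.0 kcal/mol for the barrier was 7.8 kcal/mol too high. The step as drawn has an energy change of -15.1 kcal/mol between the two end minima, the products staying together as one complex. Just one starting arrangement and conformer of the partners was followed.

Now the geometry. What do you find at C6? The forming bond shows O1-C6 measuring 2.13 Å in the transition structure, and the guess of 1.80 Å for O1-C6 turned out 0.33 Å too short. The finished bond comes to O1-C6 at 1.37 Å at the path's product end. For the bond to the pyridine nitrogen you read C6-N9 at 1.51 Å in the transition structure, against C6-N9 at 1.46 Å at the reactant end of the path.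

How far has each bond changed? GFN2-xTB provided the bond orders, of Wiberg's kind. Around C6 you find a bond order of 0.24 for O1-C6 in the transition state and a bond order of 0.85 for C6-N9. Around H1 you find a bond order of 0.23 for O1-H1 and a bond order of 0.60 for H1-O4.

And the proton's position? The hydroxyl bond shows an O1-H1 distance of 1.03 Å at the path's start, against O1-H1 at 1.37 Å in the transition structure. That leaves H1-O4 at 1.09 Å at the saddle point, and the guess of 1.10 Å for H1-O4 came out 0.01 Å too long. Zero-point energy is not part of the electronic energies, while a hydrogen moves in this step. At the end of this path the pyridine has left the carbon; a shallow tetrahedral adduct on the way is not ruled out at the reference level.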